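The forecaster looked at this drawing and started from the carbonyl carbon: `C[C:9]1=[C:5](c2ccccc2F)[CH2:4][C:8](=[O:2])[CH2:7]1>>C[C:9]([C:5](c1ccccc1F)=[CH2:4])=[CH2:7].[C-:8]#[O+:2]`. It thought that C8 would depart as carbon monoxide while the ring opened into a conjugated diene.

As drawn, from left to right, this step is a cheletropic loss of carbon monoxide from a cyclic ketone to a diene.

Reading the drawing: the ring has five atoms, C4, C5, C9, C7 and C8. C8 carries O2, and its two ring neighbours, C4 and C7, are methylene carbons. C5 bears the fluorophenyl group, C9 bears the methyl group, and C5 and C9 share the ring double bond. Two bonds break, C4-C8 and C7-C8. On the product side C4-C5 and C9-C7 are double bonds, C5-C9 is a single bond, C8-O2 is a triple bond, and C8 and O2 leave as carbon monoxide.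

Now the forecaster's reasoning. The forecaster reasoned that the barrier would come from the loss of two sigma bonds. It thought that the gain in conjugation and the stability of carbon monoxide would be felt only in part at the transition state. It reasoned that the methyl on C9 and the fluorophenyl on C5 would stabilise the developing diene. The barrier should then sit somewhat below that of the bare parent system.

The two breaking bonds should not be equally stretched. The forecaster expected C4-C8 to be the longer of the two, since cleavage there would put the developing pi character next to the aryl-bearing C5. C7-C8, beside the methyl-bearing C9, should be the shorter. The forecaster concluded that a transition state with both bonds only partly broken would be central along the path.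

On to the calculation, beginning with the two ring bonds to C8. The optimised minimum has C4-C8 at 1.53 Å at the reactant end of the path and C7-C8 at 1.53 Å.

The optimised saddle point has C4-C8 at 2.07 Å at the transition state. The forecast of 2.25 Å for C4-C8 is 0.18 Å longer than the calculated value.

The same structure has C7-C8 at 2.15 Å. The forecast of 2.05 Å for C7-C8 is 0.10 Å shorter than the calculated value and counts as a hit.

Side by side, C7-C8 at the transition state, 2.15 Å, is longer than C4-C8, 2.07 Å. The forecast that C4-C8 would be the longer of the two does not hold.

Bonding comes next. Bond orders are Wiberg bond orders in the IAO basis and charges are IAO charges, at B3LYP-D3(BJ)/def2-SVP. The two breaking bonds show a C4-C8 bond order of 0.43 at the transition state and a C7-C8 bond order of 0.39. Along the chain from C4 to C7, the saddle point has a C4-C5 bond order of 1.38, a C9-C7 bond order of 1.42 and a C5-C9 bond order of 1.34. The departing carbonyl unit has a C8-O2 bond order of 2.24.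

C4-C8 stands at 55% of its change in bond order, and C7-C8 stands at 60% of its change in bond order. The two breaking bonds have made 58% of their change in bond order on average. The structure also has a synchronicity of 0.96 at the transition state. At the transition state, C7-C8 and C4-C8 are about equally far along. The blind forecast that the transition state would be central holds: the transition state is central. As for the shape of the path, the path runs in one stage.

Charges, taken atom by atom. The carbonyl carbon goes from C8 with a charge of 0.39 e at the reactant end of the path to C8 with a charge of 0.20 e at the transition state. One methylene end goes from C4 with a charge of -0.30 e at the reactant end of the path to C4 with a charge of -0.26 e at the transition state. The other goes from C7 with a charge of -0.31 e at the reactant end of the path to C7 with a charge of -0.28 e at the transition state.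

Energies remain. Unless something else is named, an energy here is an electronic energy with zero-point energy at ωB97M-V/def2-TZVP on geometries from B3LYP-D3(BJ)/def2-SVP in the gas phase, and a barrier is counted from the minimum at the reactant end of the path. The two ends of the path are separated by a reaction energy of 23.1 kcal/mol in electronic energy with zero-point energy between the minima at the two ends of the path at ωB97M-V/def2-TZVP//B3LYP-D3(BJ)/def2-SVP in the gas phase.

Now the climb itself. With the saddle point and the minima on both sides kept as optimised at B3LYP-D3(BJ)/def2-SVP, the barrier in electronic energy with zero-point energy above the minimum at the reactant end of the path in the gas phase comes to 53.4 kcal/mol at B3LYP-D3(BJ)/def2-SVP, 54.7 kcal/mol at M06-2X/6-31G(d), 60.6 kcal/mol at PBE0-D3(BJ)/def2-SVP, 58.1 kcal/mol at ωB97X-D/def2-TZVP and 55.4 kcal/mol at ωB97M-V/def2-TZVP. The blind forecast of 46.0 kcal/mol for the barrier in electronic energy with zero-point energy above the minimum at the reactant end of the path at ωB97M-V/def2-TZVP//B3LYP-D3(BJ)/def2-SVP in the gas phase lies 9.4 kcal/mol under the calculated value.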